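`O=[C:6]1[CH2:3][C@@:4](c2ccncc2)(C(F)(F)F)[O:5]1`

The quaternary carbon C4 carries a pyridyl ring and a trifluoromethyl group, and it is bonded to the ring oxygen O5 and to the methylene carbon C3. C6 is the carbonyl carbon: it holds the exocyclic oxygen and is bonded to both C3 and O5. C3 bears two hydrogens and no other substituent. The reactant as drawn contains one four-membered lactone ring. The reaction is written `O=[C:6]1[CH2:3][C@@:4](c2ccncc2)(C(F)(F)F)[O:5]1>>O=[C:6]=[O:5].FC(F)(F)[C:4](c1ccncc1)=[CH2:3]`. The step drawn here, read from left to right, is a loss of carbon dioxide from a beta-lactone ([2+2] cycloreversion to an alkene).

Reading the two sides against each other, two bonds break, C3-C6 and C4-O5. C3-C4 rises to a double bond, and O5-C6 rises to a double bond. No pair of atoms that is unbonded on the left is bonded on the right. Carbon dioxide takes away C6, O5 and the exocyclic oxygen, while the alkene keeps C3 and C4, with both substituents still on C4. The pyridyl ring and the trifluoromethyl group are carried through intact: none of their bonds stands among those that change. C4 is a stereocentre in the reactant and is no longer one in the alkene.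

The forecaster reasoned that the carbon-oxygen bond at C4 was the weaker and more polar of the two ring bonds. It expected the pyridyl ring to delocalize developing positive character at C4, and it expected the trifluoromethyl group to pull against that inductively. The forecaster judged that the pyridyl effect would be the stronger influence, so C4-O5 should lengthen first and C3-C6 should give way subsequently. It pictured C3-C6 as largely intact while C4-O5 stretched. The forecaster expected the change to run in one stage through a single transition state. It reasoned that this transition state would be central, since bond breaking would dominate and the fragments would have to separate. It expected the pyridyl ring to soften the barrier, and it expected the trifluoromethyl group to raise it.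

The path can now be followed from the reactant end toward the product end. Where does the transition state lie, and how do the two ring bonds change along the path? Unless something else is named, an energy here is an electronic energy at B3LYP-D3(BJ)/def2-SVP in the gas phase, and a barrier is counted from the minimum at the reactant end of the path. The bond orders are of Wiberg's kind, in the IAO basis and the charges are IAO charges.

Attention belongs on the two breaking ring bonds: at 3% of the stretch of the path in which the bonds change the electronic energy at B3LYP-D3(BJ)/def2-SVP in the gas phase is 10.6 kcal/mol above the minimum at the reactant end of the path, with C3-C6 at 1.52 Å (bond order 0.93), C4-O5 at 1.65 Å (0.81).

How high does the path go at its summit? The calculation finds a barrier of 40.1 kcal/mol in electronic energy above the minimum at the reactant end of the path at B3LYP-D3(BJ)/def2-SVP in the gas phase. Beside it stands a barrier of 46.5 kcal/mol in electronic energy above the minimum at the reactant end of the path at ωB97M-V/def2-TZVP//B3LYP-D3(BJ)/def2-SVP in the gas phase. Turning to the height, the blind forecast of 38.0 kcal/mol for the barrier in electronic energy above the minimum at the reactant end of the path at B3LYP-D3(BJ)/def2-SVP in the gas phase was 2.1 kcal/mol too low.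

Where along the stretch does this summit stand? The transition state lies at 57% of the stretch of the path in which the bonds change. The blind forecast that the transition state would be central does not hold: judged by how far the bond changes have come, the transition state is late.

How many stages does the path pass through? The forecast that the path would run in one stage holds: the path runs in one stage.

Do the two ring bonds change together, or one after the other? The comparison can begin at the saddle point itself. At the transition state, C4-O5 is further along than C3-C6. The next figures to look at are the marks for each bond taken separately. C4-O5 reaches half of its change at 42% of the stretch of the path in which the bonds change. The partner bond has its own mark: C3-C6 reaches half of its change at 61% of that stretch. As for the sequence, the blind forecast that C4-O5 would change before C3-C6 along the path has the numbers leaning for it: they put C4-O5 ahead, though not by enough on every measure for a firm call.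

Beyond the summit, the same two ring bonds remain the thing to look at: at 96% of the stretch of the path in which the bonds change the electronic energy at B3LYP-D3(BJ)/def2-SVP in the gas phase is 15.5 kcal/mol above the minimum at the reactant end of the path, with C3-C6 at 2.20 Å (bond order 0.09), C4-O5 at 2.32 Å (0.02).

The point at 96% of that stretch is not the path's end: its energy stands 30.8 kcal/mol above the minimum at the product end of the path. The step has a -15.3 kcal/mol reaction energy in electronic energy between the minima at the two ends of the path at B3LYP-D3(BJ)/def2-SVP in the gas phase.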